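Reading `C/[CH:8]=[CH:2]/[CH:7]=[CH:9]\[C:5](C(F)(F)F)=[C:6]=O>>C[C@H:8]1[CH:2]=[CH:7][CH:9]=[C:5](C(F)(F)F)[C:6]1=O`, the one bond to make is C6-C8, and no bond is drawn as broken outright.

The step drawn here, read from left to right, is a six-electron ring closure of a dienylketene to a cyclohexa-2,4-dienone.

The reactant `C/[CH:8]=[CH:2]/[CH:7]=[CH:9]\[C:5](=[C:6]=O)C(F)(F)F` is an open chain. A methyl group sits on C8, which is doubly bonded to C2. A single bond links C2 to C7, C7 is doubly bonded to C9, and a single bond links C9 to C5. C5 carries the trifluoromethyl group and is doubly bonded to C6, the central carbon of the ketene, which is doubly bonded to oxygen. C8 and C6 are the atoms that join. In the same step, C2-C8 drops to a single bond, C7-C2 rises to a double bond, C9-C7 drops to a single bond, C5-C9 rises to a double bond and C6-C5 drops to a single bond. The product `C[C@H:8]1[CH:2]=[CH:7][CH:9]=[C:5](C(F)(F)F)[C:6]1=O` has a new six-membered carbon ring. In it C6 is a ketone carbon bonded to C5 and C8, and C8 bears one hydrogen and the methyl group, a stereocentre as drawn.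

Both barriers are electronic energies in the gas phase, counted from the reactant at its lowest located minimum, on geometries from B3LYP-D3(BJ)/def2-SVP. This step's barrier reads 12.3 kcal/mol at M06-2X/def2-TZVP and 11.9 kcal/mol at ωB97M-V/def2-TZVP, a move by -0.4 kcal/mol. For that change the class's median is -0.7 kcal/mol over 115 steps computed alike; eight of ten lie between -1.1 kcal/mol and -0.4 kcal/mol; this step lies at the upper edge of that span. For a next step computed alike expect the barrier at ωB97M-V/def2-TZVP within 0.4 kcal/mol of its barrier at M06-2X/def2-TZVP plus the class's median: eight of ten or more of the counted steps lay inside. With nothing added this step's barriers at M06-2X/def2-TZVP and at ωB97M-V/def2-TZVP lie 0.4 kcal/mol apart; with the median added the sum reads 11.6 kcal/mol and misses by 0.3 kcal/mol: within the allowance. This step belongs to the 115 steps counted.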